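In `COC(OC)[C@@H:5]1[C:4](=O)[C:6](C)=[C:8]1C>>COC(OC)/[CH:5]=[C:8](\C)[C:6](C)=[C:4]=O` exactly one bond has to break, C4-C5, and no bond forms between atoms that stood apart. The left-hand structure holds a four-membered ring with a carbonyl group in it. Going round that ring, C4 carries the carbonyl oxygen, C5 carries a hydrogen and the dimethoxymethyl group, C8 and C6 each carry a methyl group, and C6 and C8 share the ring double bond. The right-hand structure holds no ring.

The drawn bonds next to it differ between the two sides as well. C4-C6 rises to a double bond, and C4 then has two neighbours, the oxygen and C6. C8-C5 rises to a double bond. C6-C8 drops to a single bond. C5 is a stereocentre on the left and a carbon of a double bond on the right, with the dimethoxymethyl group on it on both sides. The methyl groups on C6 and C8 stand on the same atoms on both sides.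

The step drawn here, read from left to right, is an electrocyclic ring opening of a cyclobutenone to a vinylketene.

Two conventions come in here. What follows is electronic energy at B3LYP-D3(BJ)/def2-SVP in the gas phase wherever nothing else is named, with each barrier counted from the minimum at the reactant end of the path. In the same way, by bond order is meant the Wiberg bond order in the IAO basis.

The bond to look at along the path is C4-C5, between the carbonyl carbon and the ring carbon with the dimethoxymethyl group. At 24% of the stretch of the path in which the bonds change the electronic energy at B3LYP-D3(BJ)/def2-SVP in the gas phase is 15.5 kcal/mol above the minimum at the reactant end of the path, with C4-C5 at 1.76 Å (bond order 0.79).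

Where on the way is the change in C4-C5 half done? C4-C5 is half changed at 54% of the stretch of the path in which the bonds change.

Where does the transition state lie? The transition state is reached at 60% of that stretch.

How high does that transition state stand? The calculation gives a barrier of 25.4 kcal/mol at B3LYP-D3(BJ)/def2-SVP in the gas phase, in electronic energy, above the minimum at the reactant end of the path. Beside it stands a barrier of 28.4 kcal/mol at ωB97M-V/def2-TZVP//B3LYP-D3(BJ)/def2-SVP in the gas phase, in electronic energy, above the minimum at the reactant end of the path.

How far has the change in C4-C5 gone at that same transition state? At the transition state the breaking bond stands at 59% of its change in bond order; under 40% counts as early and over 60% as late, so it is central; the per cent of the stretch measures something else, the place on the way.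

The path has a single stage. How much of the bond order of C4-C5 remains toward the close of the stretch in which the bonds change? At 96% of the stretch of the path in which the bonds change the electronic energy at B3LYP-D3(BJ)/def2-SVP in the gas phase is 16.5 kcal/mol above the minimum at the reactant end of the path, with C4-C5 at 2.50 Å (bond order 0.10).

At 96% of that stretch the path is not yet at its end: the energy there lies 11.0 kcal/mol above the minimum at the product end of the path. The step as drawn carries a reaction energy of 5.5 kcal/mol at B3LYP-D3(BJ)/def2-SVP in the gas phase, in electronic energy, between the minima at the two ends of the path.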